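Which groups sit on or next to the reacting atoms of `N#Cc1cccc([C:5]#[N+:8][O-:6])c1.C[C:9](F)=[CH2:7]>>C[C@:9]1(F)[O:6][N:8]=[C:5](c2cccc(C#N)c2)[CH2:7]1`? C5 carries a benzene ring, and that ring bears a cyano group meta to C5. C9 carries a fluorine atom and a methyl group. C7 is a methylene end with two hydrogens and no other substituent. N8 stands between C5 and O6 and bears no group of its own, and O6 is bound to N8 alone.

The step drawn here, read from left to right, is a 1,3-dipolar cycloaddition of a nitrile oxide to an alkene.

What is each molecule? The nitrile oxide `N#Cc1cccc([C:5]#[N+:8][O-:6])c1` holds the chain C5, N8, O6, with a triple bond C5-N8 and a single bond N8-O6. Its formal charges are positive on N8 and negative on O6. The cyano group on the benzene ring is a separate carbon-nitrogen triple bond. It carries no label and stands unchanged in the product. The alkene `[CH2:7]=[C:9](C)F` has three carbons: its double bond joins C7 and C9, and the methyl carbon hangs on C9.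

Which atoms meet? C5-C7 forms, joining the carbon of the nitrile oxide to the methylene end of the alkene. O6-C9 forms, joining the oxygen to the carbon that bears fluorine and methyl. Two bonds form, and no bond is lost outright. C5-N8 drops from a triple to a double bond, and C7-C9 drops to a single bond. N8-O6 is drawn as a single bond on both sides.

What does the product look like? In `C[C@@:9]1(F)[CH2:7][C:5](c2cccc(C#N)c2)=[N:8][O:6]1` a ring of five atoms runs O6, N8, C5, C7, C9 and back to O6. The formal charges are gone. C5 keeps its benzene ring with the cyano group and is now doubly bound to N8. C7 is a methylene group between C5 and C9. C9 has four different neighbours: fluorine, the methyl carbon, O6 and C7, and the product is drawn as one configuration at that carbon.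

What do the reacting atoms form on the way? At the saddle point C5, N8, O6, C9 and C7 form a ring of five atoms.

How far a bond has come means the share that it has made of its change in Wiberg bond order between the path's two ends; energies are electronic, at B3LYP-D3(BJ)/def2-SVP, in the gas phase, counted from the complex of the two partners. 16.8 kcal/mol is the barrier, -44.1 kcal/mol the reaction energy. At the saddle point C5-C7 measures 2.23 Å (bond order 0.29) and O6-C9 measures 2.43 Å (bond order 0.16). At the saddle point the two forming bonds have come 23% of their way on the mean; its class, 1,461 steps computed alike, has a median of 26%, with eight of ten from 21% to 31%: this step lies inside that span. Up to a reaction energy of -34.6 kcal/mol, their median, these steps make up the more downhill half, with saddle points at a median of 24%; the other half at 29%: in this class the bonds have come less far at the saddle points of the more downhill steps; this step is of the more downhill half. Three classes, computed alike and ordered by their median reaction energies, each with that median and, behind it, the median of how far the bonds have come at its saddle points: this step's own class, 1,461 steps: -34.6 kcal/mol, 26%; 53 steps of the kind a [2+2] cycloaddition of a ketene with an alkene to a cyclobutanone: -28.4 kcal/mol, 41%; 128 steps of the kind a loss of dihydrogen from a five-membered ring (a 1,4-elimination across the ring): +10.1 kcal/mol, 47%. Eight of ten or more of the steps of this step's class keep within 5 points of its median; allow for as much on a next step of the class; less far the more downhill that next step is. For steps of this kind the more reliable ωB97M-V/def2-TZVP puts the reaction energy about 10 kcal/mol lower than B3LYP-D3(BJ)/def2-SVP does, which would make it about -54 kcal/mol for this step. At ωB97M-V/def2-TZVP the median reaction energy for this step's class would be about -45 kcal/mol in place of -34.6 kcal/mol.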